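The bonds to make come straight from the drawing, `C/[CH:5]=[CH:9]/COC/[CH:7]=[CH:2]/[CH:4]=[CH:8]/Cl>>C[C@@H:5]1[C@H:9]2COC[C@H:7]2[CH:2]=[CH:4][C@H:8]1Cl`: C7-C9 forms and C8-C5 forms. No bond comes apart entirely. C7-C2, C4-C8 and C9-C5 each drops to a single bond, and C2-C4 rises to a double bond. The methyl group stands on C5 and the chlorine on C8. The chain between C9 and C7 runs through two methylene carbons and one oxygen. The product carries a six-membered carbon ring fused to a five-membered ring that holds the oxygen.

The step drawn here, read from left to right, is an intramolecular Diels-Alder reaction.

Before planning a ring closure like this, a synthetic chemist wants the barrier, and a barrier comes with a level attached. The saddle point, with its ring fusion cis, and the minima on both sides were optimised at B3LYP-D3(BJ)/def2-SVP. Every other level is a single point on those structures. How high is the barrier where the geometry was found? What do the other levels give for the same structures? How far does each answer lie from the starting figure?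

For what comes next, unless the sentence names something else, read every energy as electronic energy at B3LYP-D3(BJ)/def2-SVP in the gas phase and every barrier as measured from the reactant at its lowest located minimum. The starting figure is a 22.7 kcal/mol barrier in electronic energy above the reactant at its lowest located minimum at B3LYP-D3(BJ)/def2-SVP in the gas phase.

Of the other levels, two share a basis set and differ in functional, and a third keeps the second of these functionals with a different basis set. I take them in that order. The first single point gives a 25.8 kcal/mol barrier in electronic energy above the reactant at its lowest located minimum at M06-2X/6-311+G(d,p)//B3LYP-D3(BJ)/def2-SVP in the gas phase. The second gives a 28.0 kcal/mol barrier in electronic energy above the reactant at its lowest located minimum at ωB97X-D/6-311+G(d,p)//B3LYP-D3(BJ)/def2-SVP in the gas phase. The third comes to a 29.7 kcal/mol barrier in electronic energy above the reactant at its lowest located minimum at ωB97X-D/def2-TZVP//B3LYP-D3(BJ)/def2-SVP in the gas phase.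

Now the other end of the path: where does `C[C@@H]1[C@H]2COC[C@H]2C=C[C@H]1Cl` lie relative to `C/C=C/COC/C=C/C=C/Cl`? For the step as a whole, the starting figure is a -35.2 kcal/mol reaction energy in electronic energy between the reactant and the product, each at its lowest located minimum at B3LYP-D3(BJ)/def2-SVP in the gas phase. The first single point brings a -39.0 kcal/mol reaction energy in electronic energy between the reactant and the product, each at its lowest located minimum at M06-2X/6-311+G(d,p)//B3LYP-D3(BJ)/def2-SVP in the gas phase. The second brings a -40.5 kcal/mol reaction energy in electronic energy between the reactant and the product, each at its lowest located minimum at ωB97X-D/6-311+G(d,p)//B3LYP-D3(BJ)/def2-SVP in the gas phase. The third brings a -38.0 kcal/mol reaction energy in electronic energy between the reactant and the product, each at its lowest located minimum at ωB97X-D/def2-TZVP//B3LYP-D3(BJ)/def2-SVP in the gas phase.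

That leaves the question of distance for the barrier: how far does each single point stand from the starting figure? The order stays as it was. Going from B3LYP-D3(BJ)/def2-SVP to M06-2X/6-311+G(d,p)//B3LYP-D3(BJ)/def2-SVP, in electronic energy in the gas phase, raises the barrier, counted from the reactant at its lowest located minimum, by 3.1 kcal/mol. Next, going from B3LYP-D3(BJ)/def2-SVP to ωB97X-D/6-311+G(d,p)//B3LYP-D3(BJ)/def2-SVP, in electronic energy in the gas phase, raises the barrier, counted from the reactant at its lowest located minimum, by 5.3 kcal/mol. And for the third single point, going from B3LYP-D3(BJ)/def2-SVP to ωB97X-D/def2-TZVP//B3LYP-D3(BJ)/def2-SVP, in electronic energy in the gas phase, raises the barrier, counted from the reactant at its lowest located minimum, by 7.0 kcal/mol.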